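`C/[N:8]=[N+:5](\C)[N-:2]C(=O)C(F)(F)F.CO[C:9]#[CH:3]>>CO[C:9]1=[CH:3][N:2](C(=O)C(F)(F)F)[N:5](C)[N:8]1C`

`C/[N:8]=[N+:5](\C)[N-:2]C(=O)C(F)(F)F.C[C:9]#[CH:3]>>C[N:8]1[N:5](C)[N:2](C(=O)C(F)(F)F)[CH:3]=[C:9]1C`

One class holds both reactions shown: taken from left to right as drawn, either one is a 1,3-dipolar cycloaddition of an azimine to an alkyne.

The single change between the two structures is the group on C9: a methoxy group, bound through its oxygen, in the methoxy member, and a methyl group, bound through its carbon, in the methyl member. The left-hand side of each reaction holds two molecules. One is the azimine, an open chain of three nitrogens, N8, N5 and N2, with a methyl group on N8, a second methyl group on N5 and a trifluoroacetyl group on N2; N5 carries a positive formal charge and N2 a negative one. The other is a terminal alkyne, with C9 triply bonded to C3, which bears a hydrogen. The right-hand side of each reaction holds one uncharged molecule, a five-membered ring of N2, N5, N8, C9 and C3. Two bonds stand there that the left-hand side lacks: N8-C9 and N2-C3. The double bond N8-N5 drops to a single bond, and C9-C3, triple on the left, is a double bond on the right. No pair of atoms bonded on the left is parted on the right. On both sides the varied group sits directly on C9, an atom whose bonds change: on the left it is an end of the triple bond, and on the right it is the ring carbon that holds the new bond to N8.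

Lower means more negative or less positive, and a lower member is named only where the two differ by more than 1.0 kcal/mol; neither the kind of energy nor the medium changes: each number is an electronic reaction energy in the gas phase; either member's reaction energy is a difference between the separate, relaxed molecules of the two sides: right-hand side less left-hand side; the four numbers rest on the structures optimised at B3LYP-D3(BJ)/def2-SVP.

The reaction energies at B3LYP/def2-SVP are -65.0 kcal/mol (the methoxy member) and -54.7 kcal/mol (the methyl member): the methoxy member is lower in reaction energy by 10.3 kcal/mol.

The methoxy member has a reaction energy of -72.2 kcal/mol at B3LYP-D3(BJ)/def2-SVP, the methyl member one of -62.4 kcal/mol; the difference comes to 9.8 kcal/mol, and the lower value belongs to the methoxy member.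

Run the methyl member's reaction forwards and the methoxy member's backwards, on paper: the energy of that exchange is the methyl member's reaction energy less the methoxy member's.

As the level changes, the methoxy member's reaction energy shifts by -7.2 kcal/mol, the methyl member's by -7.7 kcal/mol; the difference reads +10.3 kcal/mol at B3LYP/def2-SVP and +9.8 kcal/mol at B3LYP-D3(BJ)/def2-SVP and so changes by 0.5 kcal/mol.

For 590 counted pairs from 390 reactions of the class, the median sizes are 8.0 kcal/mol for the shift of a reaction energy and 0.5 kcal/mol for the change of a difference; in eight pairs out of ten the change stays at 0.9 kcal/mol or less; 477 pairs can be ranked at B3LYP/def2-SVP, and at B3LYP-D3(BJ)/def2-SVP the ranking is unchanged in 439, reversed in none and lost, as too close, in 38; the pairs counted for the class include this pair.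

Given a further pair from this class, no correction is applied: the difference at B3LYP/def2-SVP is taken over at B3LYP-D3(BJ)/def2-SVP, and eight times out of ten that misses by 0.9 kcal/mol or less; of the 477 ranked pairs the ranking survives in 439; a difference changes by 0.5 kcal/mol in the median, a reaction energy on its own shifts by 8.0 kcal/mol: at least twice as much; the accuracy of either level is not what these counts test.

Carried over unchanged, this pair's difference would be off by 0.5 kcal/mol, within the 0.9 kcal/mol allowed; the ranking is the same both times: the methoxy member lies lower at B3LYP/def2-SVP and at B3LYP-D3(BJ)/def2-SVP.

How often such an estimate holds was counted on some computed cases of the class; for further cases it may hold less often.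

B3LYP-D3(BJ)/def2-SVP puts the reaction energies too low: on the same geometries ωB97M-V/def2-TZVP gives -69.9 kcal/mol for the methoxy member and -59.7 kcal/mol for the methyl member.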